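`CC(C)(C)[CH:3]=[N+:2]=[N-:4].FC(F)(F)[C:8]#[CH:5]`

A tert-butyl group sits on C3 of the diazo compound `CC(C)(C)[CH:3]=[N+:2]=[N-:4]`; C3 also carries one hydrogen and is double-bonded to N2, with N4 at the end of the chain. On the left, N2 carries a formal plus charge and N4 a formal minus charge. A trifluoromethyl group sits on C8 of the alkyne `FC(F)(F)[C:8]#[CH:5]`, and the other alkyne carbon, C5, carries one hydrogen. The product side is `CC(C)(C)[C@@H:3]1[N:2]=[N:4][C:8](C(F)(F)F)=[CH:5]1`. As drawn, from left to right, this step is a 1,3-dipolar cycloaddition of a diazo compound to an alkyne.

Two bonds form: C3-C5 joins the carbon with the tert-butyl group to the alkyne carbon with the hydrogen, and N4-C8 joins the end nitrogen to the carbon with the trifluoromethyl group. No bond is lost outright. C3-N2 drops to a single bond, and C5-C8, a triple bond on the left, is a double bond in the product. The product is a five-membered ring with two neighbouring nitrogens, and it carries no formal charges. In that ring, C3 has four different neighbours: the tert-butyl group, a hydrogen, N2 and C5. It is drawn as one stereoisomer.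

The energies are electronic, in the gas phase; a reaction energy is the difference between the separate, relaxed molecules of the two sides; both levels are run on one set of geometries, from B3LYP-D3(BJ)/def2-SVP. The reaction energy of this step is -55.2 kcal/mol at B3LYP/def2-SVP, -61.9 kcal/mol at B3LYP-D3(BJ)/def2-SVP; that is a shift of -6.7 kcal/mol. Over 479 counted steps of this class, the shift has its median at -7.3 kcal/mol; -9.5 kcal/mol to -5.5 kcal/mol holds eight of ten; this step, one of those counted, lies inside that span. Given a further step of the class, the reaction energy at B3LYP-D3(BJ)/def2-SVP is estimated as the one at B3LYP/def2-SVP less 7.3 kcal/mol, allowing 2.2 kcal/mol, that span's farthest reach from its median; such a margin covers the move from one level to the other and says nothing of the error left at the second. Worked on this step, -55.2 kcal/mol less 7.3 kcal/mol makes -62.5 kcal/mol; the value computed at B3LYP-D3(BJ)/def2-SVP is -61.9 kcal/mol; the difference, 0.6 kcal/mol, is inside the margin.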